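How high is the barrier of this step, when one saddle point seems to carry several different numbers?

Let us begin patiently with the drawing: `c1csc(/[CH:8]=[CH:6]/[CH:5]=[CH2:3])c1.N#C/[CH:7]=[CH:1]/C#N>>N#C[C@@H:7]1[CH2:3][CH:5]=[CH:6][C@H:8](c2cccs2)[C@H:1]1C#N`. C8 carries the thienyl ring, C3 is a bare methylene end, and C7 and C1 each carry one cyano group. The step drawn here, read from left to right, is a Diels-Alder reaction. Two bonds form, C3-C7 and C8-C1. In the same step C5-C6 rises to a double bond, while C3-C5, C6-C8 and C7-C1 each drop to a single bond. At the transition state the reacting atoms form a ring of six atoms.

The forecaster reasoned that the two cyano groups would make the alkene strongly electron poor. The forecaster reasoned that the thienyl group would raise the highest occupied orbital of the diene. The forecaster expected a small frontier orbital gap from that pairing, and that gap should keep the barrier down. The forecaster reasoned that trading two pi bonds for two sigma bonds and closing a ring would be strongly exothermic. The forecaster thought that lost conjugation in the diene and at the cyano groups would trim that gain.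

Now we need a convention for the energies. Here the level is ωB97M-V/def2-TZVP//B3LYP-D3(BJ)/def2-SVP in the gas phase, energies are told in electronic energy and a barrier is measured from the separated molecules, save where something else is named. The calculation finds a barrier that comes to 13.8 kcal/mol above the separated molecules, in electronic energy at ωB97M-V/def2-TZVP//B3LYP-D3(BJ)/def2-SVP in the gas phase. The blind forecast of 16.0 kcal/mol for the barrier in electronic energy above the separated molecules at ωB97M-V/def2-TZVP//B3LYP-D3(BJ)/def2-SVP in the gas phase was 2.2 kcal/mol too high.

Let us walk from that bare number through the other kinds of energy. Zero-point energy comes first, and the step shows a barrier that comes to 15.6 kcal/mol above the separated molecules, in electronic energy with zero-point energy at ωB97M-V/def2-TZVP//B3LYP-D3(BJ)/def2-SVP in the gas phase. Enthalpy is next, with a barrier that comes to 14.7 kcal/mol above the separated molecules, in enthalpy at ωB97M-V/def2-TZVP//B3LYP-D3(BJ)/def2-SVP in the gas phase.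

The next quantity is the one that a rate equation takes, the height of the saddle point with heat and the motions of the molecules counted in.

For this step we have a barrier that comes to 28.6 kcal/mol above the separated molecules, in free energy (harmonic, 1 atm) at ωB97M-V/def2-TZVP//B3LYP-D3(BJ)/def2-SVP in the gas phase. Going from electronic energy to free energy (harmonic, 1 atm) at B3LYP-D3(BJ)/def2-SVP in the gas phase raises the barrier, counted from the separated molecules, by 14.8 kcal/mol. Treating the low modes differently, the step shows a barrier that comes to 29.4 kcal/mol above the separated molecules, in free energy (low modes after Grimme, 1 atm) at ωB97M-V/def2-TZVP//B3LYP-D3(BJ)/def2-SVP in the gas phase. The standard state is the remaining choice. The harmonic treatment shows a barrier that comes to 26.7 kcal/mol above the separated molecules, in free energy (harmonic, 1 M) at ωB97M-V/def2-TZVP//B3LYP-D3(BJ)/def2-SVP in the gas phase. The Grimme treatment shows a barrier that comes to 27.5 kcal/mol above the separated molecules, in free energy (low modes after Grimme, 1 M) at ωB97M-V/def2-TZVP//B3LYP-D3(BJ)/def2-SVP in the gas phase.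

And where does the step lead? The step has a reaction energy of -35.2 kcal/mol between the minima at the two ends of the path, in electronic energy at ωB97M-V/def2-TZVP//B3LYP-D3(BJ)/def2-SVP in the gas phase. The calculation also holds a reaction energy of -26.6 kcal/mol between the minima at the two ends of the path, in electronic energy at B3LYP-D3(BJ)/def2-SVP in the gas phase. The two sides show a reaction energy of -43.7 kcal/mol between the separate, relaxed molecules of the two sides, in electronic energy at ωB97M-V/def2-TZVP//B3LYP-D3(BJ)/def2-SVP in the gas phase. The blind forecast of -31.0 kcal/mol for the reaction energy in electronic energy between the separate, relaxed molecules of the two sides at ωB97M-V/def2-TZVP//B3LYP-D3(BJ)/def2-SVP in the gas phase was 12.7 kcal/mol too high.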